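`O=C[C@H]1[C@H](c2ccccc2)[C@@H:6]2[C:1](=O)[O:9][C@H:3]1[CH:5]=[CH:2]2`

When this bridged compound gives off carbon dioxide, which bond lets go, and how high is the way over?

Let us begin with what the drawing shows, and take it slowly. C6 and C3 are the two bridgeheads, and three bridges of two atoms each link them. One bridge is made of C1 and O9: C1 is a carbonyl carbon bonded to C6, and O9 is the ring oxygen bonded to C3. Another bridge is made of C2 and C5, joined by a double bond, with C2 on C6 and C5 on C3. The remaining bridge is a pair of ring carbons. The one next to C6 bears the phenyl group, and the one next to C3 bears the formyl group.

Here is the reaction as drawn: `O=C[C@H]1[C@H](c2ccccc2)[C@@H:6]2[C:1](=O)[O:9][C@H:3]1[CH:5]=[CH:2]2>>O=[C:1]=[O:9].O=C[C@H]1[C@H](c2ccccc2)[CH:6]=[CH:2][CH:5]=[CH:3]1`. As drawn, from left to right, this step is a retro-Diels-Alder loss of carbon dioxide from the bicyclic adduct of a 2-pyrone and an alkene.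

Now read off what must change. Two bonds break, C6-C1 and C3-O9. O9-C1 rises to a double bond, and the carbonyl oxygen stays in place, which gives carbon dioxide. In the ring that remains, C6-C2 rises to a double bond, C5-C3 rises to a double bond, and C2-C5 drops to a single bond.

Two tools are needed before we walk along the path. For the bonds, the bond orders are of Wiberg's kind, in the IAO basis. For the energies, barriers are counted from the minimum at the reactant end of the path; unless something else is named they are given in electronic energy, in the gas phase, at B3LYP-D3(BJ)/def2-SVP. The path has a single stage.

Start by watching the two breaking bonds, C6-C1 and C3-O9: at 27% of the stretch of the path in which the bonds change the electronic energy at B3LYP-D3(BJ)/def2-SVP in the gas phase is 24.5 kcal/mol above the minimum at the reactant end of the path, with C6-C1 at 1.58 Å (bond order 0.86), C3-O9 at 1.93 Å (0.60).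

How high is the top of the path? The calculation puts it at a 32.4 kcal/mol barrier in electronic energy above the minimum at the reactant end of the path at B3LYP-D3(BJ)/def2-SVP in the gas phase. Right beside it stands a 39.5 kcal/mol barrier in electronic energy above the minimum at the reactant end of the path at ωB97M-V/def2-TZVP//B3LYP-D3(BJ)/def2-SVP in the gas phase.

Where does the transition state lie? The transition state comes at 51% of the stretch of the path in which the bonds change.

How far have the two breaking bonds come there? The two breaking bonds have made 53% of their change in bond order at the transition state, on average: by that measure (under 40% early, over 60% late) it is central; where it lies on the way, in per cent of the stretch, is another measure.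

Do C6-C1 and C3-O9 break together, or one after the other? Along the path C3-O9 changes before C6-C1. C3-O9 reaches half of its change at 38% of the stretch of the path in which the bonds change, and C6-C1 reaches half of its change at 60% of that stretch. C3-O9 is further along than C6-C1 at the transition state.

Now look again at C6-C1 and C3-O9, this time at the top: at 51% of the stretch of the path in which the bonds change the electronic energy at B3LYP-D3(BJ)/def2-SVP in the gas phase is 32.4 kcal/mol above the minimum at the reactant end of the path, with C6-C1 at 1.77 Å (bond order 0.61), C3-O9 at 2.19 Å (0.27).

At 51% of that stretch the path is not yet at its end: the energy there lies 41.7 kcal/mol above the minimum at the product end of the path. The step as a whole comes with a -9.3 kcal/mol reaction energy in electronic energy between the minima at the two ends of the path at B3LYP-D3(BJ)/def2-SVP in the gas phase.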